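How high is the barrier when a manganese hydride hands its hydrogen to a ketone carbon? The step, from start to end, is drawn here: `Cc1c([C:3](C)=[O:8])nnc2c(C(N)=O)ncn12.[MnH:4]<-1<-2(<-[C-]#[O+])(<-[C-]#[O+])<-[P:1](CC[NH:7]1CC[P:5]2(C(C)C)C(C)C)(C(C)C)C(C)C>>Cc1c([C@@H:3](C)[O-:8])nnc2c(C(N)=O)ncn12.[Mn+:4]<-1<-2(<-[C-]#[O+])(<-[C-]#[O+])<-[P:5](CC[NH:7]1CC[P:1]2(C(C)C)C(C)C)(C(C)C)C(C)C`. The drawing shows a hydride transfer from manganese to a carbonyl carbon, which gives an ion pair. In the starting complex Mn4 holds two carbon monoxide ligands and an amine pincer with two diisopropylphosphino arms; H4 is the hydride on the metal, and H7 sits on N7, the amine nitrogen of the pincer. A neural network potential named OrbMol v2 yielded geometries and energies. C3 is the carbonyl carbon of an acetyl group, and O8 is its oxygen. That acetyl group sits on a six-membered ring with two adjacent ring nitrogens, which also carries a methyl group and is fused to a five-membered ring bearing a carboxamide group. At the start the two drawn molecules make up one complex. In the drawing C3-H4 forms, and Mn4-H4 breaks. In the drawing of the end, C3 bears the former H4 and an alkoxide oxygen, and Mn4 is a cation that keeps both carbon monoxide ligands and the pincer.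

The forecaster had the drawing, the kind of step, the method and a note on the starting form, and no number. The forecaster judged H4 strongly hydridic, for the phosphino arms and the neutral amine made the metal very electron-rich, and the carbon monoxide ligand opposite H4 weakened Mn4-H4. It reasoned that the electron-poor fused ring on C3 lowered the acceptor orbital of the ketone and could spread the growing negative charge, and that both features favoured an easy outer-sphere transfer. It expected H7 on N7 to hold O8 by a hydrogen bond as charge built, steadying the saddle point and keeping the ion pair together, with perhaps a little electrostatic help from the ring nitrogens beside the acetyl group. It judged the cost of the isopropyl groups modest, as the ketone came in past the hydride and the amine proton. The forecaster granted that separating charge in the gas phase normally cost energy, yet it reasoned that the ions stayed in contact, and that the hydrogen bond, the stabilised alkoxide and the open site on the cation left the step only slightly uphill. It therefore expected a low barrier and a saddle point slightly early to central, with Mn4-H4 stretched and C3-H4 still long.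

The calculation opens with the geometry. C3-H4 reads 1.68 Å in the transition state, and Mn4-H4 is 1.74 Å at the transition state. For C3-H4 at the saddle point the forecast was 1.58 Å, 0.10 Å too short, and for Mn4-H4 in the transition structure the guess, 1.74 Å, equals what was computed. At the saddle point O8···H7 reads 1.95 Å, and N7-H7 is 1.02 Å in the transition structure. O8-C3 is 1.25 Å in the transition structure. Mn4-N7 is 2.14 Å at the saddle point, and Mn4-P1 is 2.32 Å at the transition state. Mn4-P5 stands at 2.28 Å at the saddle point. No bond lengths are given for the start and the end, as too few were checked. The step ends at an ion pair, in which O8 is held by H7 on N7, and at the end H4 still bridges to Mn4, although the drawing gives no bond.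

Energies follow. OrbMol v2 aims to copy ωB97M-V/def2-TZVPD, and a small network taught at this level on similar steps corrected its electronic energies. The complex was treated as a singlet at all three points. The zero is the starting form, in gas-phase electronic energy. The path crosses a saddle point 9.2 kcal/mol above the start. Only one starting conformer and arrangement of the partners was followed. Electronic energies contain no zero-point energy, and a hydrogen moves in this step. The step ends 2.0 kcal/mol above its start. The guess for the barrier, 9.0 kcal/mol, ended up 0.2 kcal/mol too low, and for end minus start the forecast came to 3.0 kcal/mol, 1.0 kcal/mol too high.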